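What happens to this four-membered ring when it opens, and how high is the barrier?

Good question, and we can take it one atom at a time, starting from the drawing: `C[C@H:3]1[O:2][CH:5]=[C:7]1Oc1ccccc1>>C/[CH:3]=[C:7](\Oc1ccccc1)[CH:5]=[O:2]`. On the left stands a ring of four atoms, and going round it you meet O2, C3, C7 and C5. C3 is the saturated ring carbon: it carries a methyl group and one hydrogen, and it is a stereocentre. C7, its neighbour in the ring, carries the phenoxy group. C5 carries one hydrogen and sits between C7 and O2. The one double bond of the ring is C5-C7, and O2 bridges C5 and C3.

Now look at the right side. The ring is gone, and an open chain runs from the methyl group through C3, C7 and C5 to O2. The methyl group, the phenoxy group and the hydrogen on C5 all stay on the carbons that held them. Let us go through the changes bond by bond. O2-C3 breaks, and no new link between atoms appears. O2-C5 rises to a double bond, which makes C5 the carbon of a formyl group on C7. C7-C3 rises to a double bond, and C5-C7 drops to a single bond. In the product as drawn, the methyl group on C3 and the phenoxy group on C7 stand on the same side of C7-C3.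

That settles the bonds, and the height of the path between the two structures is what remains.

Energies are electronic, at B3LYP-D3(BJ)/def2-SVP; the barrier is counted from the minimum at the reactant end of the path; each number in a solvent rests on single points at the gas-phase geometries and is set against the gas phase; 0.5 kcal/mol or less counts as about the same. For this opening of the ring, the calculation finds a barrier of 23.4 kcal/mol in the gas phase. With the conductor-like model, acetonitrile lowers the barrier by 1.1 kcal/mol; toluene lowers it by 0.6 kcal/mol. With SMD, acetonitrile lowers the barrier by 0.9 kcal/mol; toluene lowers it by 0.5 kcal/mol: the second counts as about the same as in the gas phase. Which of the two continuum models is used, the conductor-like one or SMD, moves the barrier by no more than 0.5 kcal/mol for either solvent. Charges are IAO charges. The labelled atoms are the four ring atoms as drawn, namely the ring oxygen O2, C3 with its methyl group, C5 with its hydrogen and C7 with its phenoxy group: O2-C3 breaks, O2-C5 and C7-C3 rise to double bonds, and C5-C7 drops to a single bond. Signs aside, the labelled atoms bear about as much charge at the transition state as at the reactant end of the path. Take 100 steps computed alike whose labelled atoms bear about as much charge, signs aside, at the transition state: acetonitrile in the conductor-like model lowers the barrier in 51 of them, leaves it about the same in 33 and raises it in 16; this step is among the 51 with the lower barrier; in SMD acetonitrile lowers this step's barrier.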